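Question: for the addition of `C=[N+]=[N-]` to `C=CN(C)C`, what does the barrier come to at each of three levels of theory when the geometries are kept from one optimisation?

Start from the structures as drawn. In `[CH2:7]=[N+:1]=[N-:9]` the methylene carbon C7 is double-bonded to the central nitrogen N1, which carries the formal positive charge, and N1 is double-bonded to the terminal nitrogen N9, which carries the formal negative charge. In `CN(C)[CH:3]=[CH2:6]` the dimethylamino group sits on C3, while C6 is an unsubstituted methylene end. The product `CN(C)[C@H:3]1[N:9]=[N:1][CH2:7][CH2:6]1` tells which atoms meet. C7-C6 forms and N9-C3 forms, so the terminal nitrogen ends up on the carbon that bears the dimethylamino group, and the two methylene carbons are joined to each other. C7-N1 drops to a single bond and C6-C3 drops to a single bond. C3 becomes a stereocentre in the product. At the saddle point the reacting atoms form a ring of five atoms.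

The saddle point and the minima on both sides were optimised once, and every other level is a single point on those structures. For the energies that come next, the level is B3LYP-D3(BJ)/def2-SVP in the gas phase and the energies are given in electronic energy, unless something else is named; a barrier is counted from the separated molecules.

How high is the climb at the geometry's own level? The calculation finds a 15.6 kcal/mol barrier in electronic energy above the separated molecules at B3LYP-D3(BJ)/def2-SVP in the gas phase, and the step ends with a reaction energy of -29.2 kcal/mol in electronic energy between the separate, relaxed molecules of the two sides at B3LYP-D3(BJ)/def2-SVP in the gas phase.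

What does the next level by name give on the same structures? There the step has a 19.1 kcal/mol barrier in electronic energy above the separated molecules at B3LYP/6-31G(d)//B3LYP-D3(BJ)/def2-SVP in the gas phase. Set against the geometry's own level, going from B3LYP-D3(BJ)/def2-SVP to B3LYP/6-31G(d)//B3LYP-D3(BJ)/def2-SVP, in electronic energy in the gas phase, raises the barrier, counted from the separated molecules, by 3.5 kcal/mol. For the two sides of the step the result is a reaction energy of -29.5 kcal/mol in electronic energy between the separate, relaxed molecules of the two sides at B3LYP/6-31G(d)//B3LYP-D3(BJ)/def2-SVP in the gas phase.

And the third level? The computed value is a 19.3 kcal/mol barrier in electronic energy above the separated molecules at ωB97X-D/6-311+G(d,p)//B3LYP-D3(BJ)/def2-SVP in the gas phase, beside a reaction energy of -35.6 kcal/mol in electronic energy between the separate, relaxed molecules of the two sides at ωB97X-D/6-311+G(d,p)//B3LYP-D3(BJ)/def2-SVP in the gas phase. As for the shift, going from B3LYP-D3(BJ)/def2-SVP to ωB97X-D/6-311+G(d,p)//B3LYP-D3(BJ)/def2-SVP, in electronic energy in the gas phase, raises the barrier, counted from the separated molecules, by 3.6 kcal/mol.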